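The forecaster could see the structures, the bonds that change, the level, the medium and the question asked; it could see no number of the calculation. The step as drawn is `CC[C:2]#[N+:7][N-:8]C.C[Si](C)(C)[C:1]#[CH:3]>>CC[c:2]1[n:7][n:8](C)[cH:3][c:1]1[Si](C)(C)C`. The step drawn here, read from left to right, is a 1,3-dipolar cycloaddition of a nitrile imine to an alkyne. Partner A is `CC[C:2]#[N+:7][N-:8]C`, which bears C2, N7 and N8, and partner B is `[CH:3]#[C:1][Si](C)(C)C`, which bears C1 and C3.

In partner A, N7 stands between C2, which carries the ethyl group, and N8, which carries the methyl group. In partner B, C1 bears the trimethylsilyl group and C3 bears a hydrogen. Two bonds form, C2-C1 and N8-C3, so a ring of five atoms closes, with N7 as its fifth member.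

The forecaster assumed that partner B would lack an electron-withdrawing activator. It reasoned that partner A would also give up the delocalization of its dipole on the way to the ring. Both points should place the barrier above that of an activated alkyne. The forecaster pictured C2 as the more nucleophilic end of the dipole and N8 as the softer end. It expected C2-C1 to be the shorter forming bond at the transition state, and it expected N8-C3 to stay longer. The forecaster concluded that the transition state should be early, since the alkyne would be only slightly distorted and the forming bonds would stay long.

The calculation takes over from here, and energies are given in electronic energy at PBE0-D3(BJ)/def2-TZVP//B3LYP-D3(BJ)/def2-SVP in the gas phase and a barrier is counted from the complex of the two partners, unless something else is named. Among the frontier orbitals of the free partners, the calculation places the HOMO of partner A at -5.7 eV at B3LYP-D3(BJ)/def2-SVP and the LUMO of partner B at 0.5 eV at B3LYP-D3(BJ)/def2-SVP. Partner B has the HOMO of partner B at -7.5 eV at B3LYP-D3(BJ)/def2-SVP, and partner A has the LUMO of partner A at -0.2 eV at B3LYP-D3(BJ)/def2-SVP. Across the two possible pairings, the gap from the HOMO of partner A to the LUMO of partner B at B3LYP-D3(BJ)/def2-SVP, 6.1 eV, is smaller than the gap from the HOMO of partner B to the LUMO of partner A at B3LYP-D3(BJ)/def2-SVP, 7.2 eV. Bringing the partners into the shape of the saddle point costs energy, and the electronic distortion energy of partner A at B3LYP-D3(BJ)/def2-SVP in the gas phase, 9.1 kcal/mol, is larger than that of partner B, 5.3 kcal/mol. Against that cost stands an electronic interaction energy of -12.0 kcal/mol between the two distorted partners at the transition state at B3LYP-D3(BJ)/def2-SVP in the gas phase.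

The step as a whole comes with a reaction energy that comes to -106.4 kcal/mol between the minima at the two ends of the path, in electronic energy at PBE0-D3(BJ)/def2-TZVP//B3LYP-D3(BJ)/def2-SVP in the gas phase. The path has a single stage. For the climb to the saddle point, keeping the structures of the saddle point and of the minima on both sides as B3LYP-D3(BJ)/def2-SVP gave them, the barrier in electronic energy above the complex of the two partners in the gas phase is 8.1 kcal/mol at B3LYP-D3(BJ)/def2-SVP, 7.5 kcal/mol at B3LYP-D3(BJ)/6-31G(d), 11.5 kcal/mol at M06-2X/def2-TZVP, 10.1 kcal/mol at ωB97M-V/def2-TZVP and 8.0 kcal/mol at PBE0-D3(BJ)/def2-TZVP. The blind forecast of 16.0 kcal/mol for the barrier in electronic energy above the complex of the two partners at PBE0-D3(BJ)/def2-TZVP//B3LYP-D3(BJ)/def2-SVP in the gas phase lies 8.0 kcal/mol over the calculated value.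

The geometry of the saddle point comes next. The optimised structure has C2-C1 at 2.48 Å at the transition state, on the way to C2-C1 at 1.44 Å at the product end of the path. The blind forecast of 2.20 Å for C2-C1 at the transition state is 0.28 Å shorter than the calculated value. The other forming bond has N8-C3 at 2.28 Å, against N8-C3 at 1.36 Å at the product end of the path. The blind forecast of 2.50 Å for N8-C3 at the transition state is 0.22 Å longer than the calculated value.

Lengths can be set beside electron counts between atoms, and by bond order is meant the Wiberg bond order in the IAO basis, by charge the IAO charge, at B3LYP-D3(BJ)/def2-SVP. The two new bonds carry a C2-C1 bond order of 0.20 at the transition state and an N8-C3 bond order of 0.23. The bonds already present in the partners stand at an N7-N8 bond order of 1.44, a C2-N7 bond order of 2.11 and a C1-C3 bond order of 2.64. Charge moves between the partners as well: partner A has given up 0.08 e of charge at the transition state, and partner B has taken up 0.08 e of charge at the transition state.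

How far has the step come at the saddle point? C2-C1 has covered 15% of the way to its product bond order at the transition state, and N8-C3 has covered 18% of the way to its product bond order. In the computed structure, at the transition state, N8-C3 and C2-C1 are about equally far along, with a synchronicity of 0.92 at the transition state. The two forming bonds have made 16% of their change in bond order on average at the transition state. The blind forecast that the transition state would be early holds: the saddle point is early. On the same geometries the more reliable ωB97M-V/def2-TZVP gives this step a reaction energy of -103.4 kcal/mol.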